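`COC(=O)C[C:5]#[N+:8][CH-:3][C:2](C(F)(F)F)=[O:4]`

Notes for later, one ring closure at several levels. Start with the drawing. C5 carries a methylene group that leads on to the methyl ester, and C5 is triple-bonded to N8, which bears the formal positive charge. N8 is joined to C3, a carbon with one hydrogen and the formal negative charge. C3 is joined to C2, the carbonyl carbon, which holds O4 and the trifluoromethyl group. The step as drawn: `COC(=O)C[C:5]#[N+:8][CH-:3][C:2](C(F)(F)F)=[O:4]>>COC(=O)C[c:5]1[n:8][cH:3][c:2](C(F)(F)F)[o:4]1`. The step drawn here, read from left to right, is a ring closure of a C-acyl nitrile ylide to an oxazole. Reading across the arrow, C5-O4 is the new bond. C2-O4 drops to a single bond, C5-N8 drops from a triple to a double bond, and C3-C2 gains double-bond character. The product has a five-membered ring.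

Open questions for me: how high is the barrier to this closure, what reaction energy goes with it, and how far do those two numbers differ from one level to the next?

The saddle point and the minima on both sides were optimised at B3LYP-D3(BJ)/def2-SVP, and every other level below is a single point on those structures. Here the level is B3LYP-D3(BJ)/def2-SVP in the gas phase, energies are told in electronic energy and a barrier is measured from the reactant at its lowest located minimum, save where something else is named. The closure costs a barrier of 1.9 kcal/mol above the reactant at its lowest located minimum, in electronic energy at B3LYP-D3(BJ)/def2-SVP in the gas phase. Across the whole step, the calculation has a reaction energy of -39.4 kcal/mol between the reactant and the product, each at its lowest located minimum, in electronic energy at B3LYP-D3(BJ)/def2-SVP in the gas phase.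

Same functional, other basis set: this single point assigns the closure a barrier of 1.5 kcal/mol above the reactant at its lowest located minimum, in electronic energy at B3LYP-D3(BJ)/6-31G(d)//B3LYP-D3(BJ)/def2-SVP in the gas phase. For the two ends of the step, it gives a reaction energy of -41.2 kcal/mol between the reactant and the product, each at its lowest located minimum, in electronic energy at B3LYP-D3(BJ)/6-31G(d)//B3LYP-D3(BJ)/def2-SVP in the gas phase. With B3LYP-D3(BJ)/def2-SVP as the reference, B3LYP-D3(BJ)/6-31G(d)//B3LYP-D3(BJ)/def2-SVP moves the barrier, counted from the reactant at its lowest located minimum, by no more than 0.4 kcal/mol, in electronic energy in the gas phase: the two values count as about the same.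

Now keep that basis set and change the functional: the closure here comes out with a barrier of 1.6 kcal/mol above the reactant at its lowest located minimum, in electronic energy at M06-2X/6-31G(d)//B3LYP-D3(BJ)/def2-SVP in the gas phase. Reactant to oxazole, the figure is a reaction energy of -49.3 kcal/mol between the reactant and the product, each at its lowest located minimum, in electronic energy at M06-2X/6-31G(d)//B3LYP-D3(BJ)/def2-SVP in the gas phase. With B3LYP-D3(BJ)/def2-SVP as the reference, M06-2X/6-31G(d)//B3LYP-D3(BJ)/def2-SVP moves the barrier, counted from the reactant at its lowest located minimum, by no more than 0.3 kcal/mol, in electronic energy in the gas phase: the two values count as about the same.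

Next, another functional and another basis set at once: on the saddle point this yields a barrier of 1.9 kcal/mol above the reactant at its lowest located minimum, in electronic energy at PBE0-D3(BJ)/def2-TZVP//B3LYP-D3(BJ)/def2-SVP in the gas phase. The step as a whole stands at a reaction energy of -45.8 kcal/mol between the reactant and the product, each at its lowest located minimum, in electronic energy at PBE0-D3(BJ)/def2-TZVP//B3LYP-D3(BJ)/def2-SVP in the gas phase. Then the shift: from B3LYP-D3(BJ)/def2-SVP to PBE0-D3(BJ)/def2-TZVP//B3LYP-D3(BJ)/def2-SVP the barrier, counted from the reactant at its lowest located minimum, moves by 0.0 kcal/mol: the two values count as about the same; both barriers are in electronic energy in the gas phase.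

Last stop, that basis set again under a different functional: the closure is assigned a barrier of 0.5 kcal/mol above the reactant at its lowest located minimum, in electronic energy at ωB97M-V/def2-TZVP//B3LYP-D3(BJ)/def2-SVP in the gas phase. Over the full step, the single points give a reaction energy of -48.6 kcal/mol between the reactant and the product, each at its lowest located minimum, in electronic energy at ωB97M-V/def2-TZVP//B3LYP-D3(BJ)/def2-SVP in the gas phase. With B3LYP-D3(BJ)/def2-SVP as the reference, ωB97M-V/def2-TZVP//B3LYP-D3(BJ)/def2-SVP gives a barrier, counted from the reactant at its lowest located minimum, that is 1.4 kcal/mol lower, in electronic energy in the gas phase.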